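Let us begin at the reactant end of the path, with the two molecules as drawn. Here is the whole reaction: `N#CC[N:8]=[N+:7]=[N-:4].CC(=O)OCC[C:2]#[CH:9]>>CC(=O)OCC[c:2]1[n:4][n:7][n:8](CC#N)[cH:9]1`. Read the left side first. The azide `N#CC[N:8]=[N+:7]=[N-:4]` is a chain of three nitrogens, N8, N7 and N4. N7 is the central atom and bears the formal positive charge, N4 is the terminal atom and bears the formal negative charge, and N8 is joined to a methylene carbon that carries the cyano group. The second molecule, `CC(=O)OCC[C:2]#[CH:9]`, is a terminal alkyne. C9 bears the hydrogen, C2 bears a two-carbon chain that ends in the ester group, and a triple bond joins the two atoms. Now read the right side, `CC(=O)OCC[c:2]1[n:4][n:7][n:8](CC#N)[cH:9]1`. The drawn product holds a five-membered ring of three nitrogens and two carbons. The methylene carbon with its cyano group is still bonded to N8, and the ester chain is still bonded to C2. Compare the two sides and you can see what must be new: two bonds form, N8-C9 and N4-C2. C9-C2 is drawn triple on the left and stands in the ring on the right.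

The step drawn here, read from left to right, is a 1,3-dipolar cycloaddition of an azide to an alkyne.

Two matters are open for you now: where on the path the transition state lies, and how the two new bonds share their change along it. You will also want to know how high the transition state stands.

Two conventions before we walk the path: energies are given in electronic energy at B3LYP-D3(BJ)/def2-SVP in the gas phase and a barrier is counted from the complex of the two partners, unless something else is named; by bond order is meant the Wiberg bond order in the IAO basis, by charge the IAO charge.

Take the two atom pairs N8-C9 and N4-C2 and watch them from the reactant side: at 1% of the stretch of the path in which the bonds change, the electronic energy at B3LYP-D3(BJ)/def2-SVP in the gas phase is 14.5 kcal/mol above the complex of the two partners, with N8-C9 at 2.45 Å (bond order 0.07), N4-C2 at 2.50 Å (0.06).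

Where does the transition state lie? The transition state lies at 29% of the stretch of the path in which the bonds change.

How high is that point? The calculation finds a barrier of 23.4 kcal/mol in electronic energy above the complex of the two partners at B3LYP-D3(BJ)/def2-SVP in the gas phase. Beside it stands a barrier of 26.3 kcal/mol in electronic energy above the complex of the two partners at ωB97M-V/def2-TZVP//B3LYP-D3(BJ)/def2-SVP in the gas phase.

Which of the two new bonds has come further at the transition state? At the transition state, N8-C9 and N4-C2 are about equally far along.

The path runs in one stage.

And do you see N8-C9 and N4-C2 change together, or one after the other? Along the path N8-C9 and N4-C2 change together.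

Where does each of them reach the middle of its change? N8-C9 reaches half of its change at 51% of the stretch of the path in which the bonds change, and N4-C2 reaches half of its change at 52% of that stretch.

Now look once more at N8-C9 and N4-C2, this time on the product side: at 99% of the stretch of the path in which the bonds change, the electronic energy at B3LYP-D3(BJ)/def2-SVP in the gas phase is 49.9 kcal/mol below the complex of the two partners, with N8-C9 at 1.41 Å (bond order 1.19), N4-C2 at 1.39 Å (1.25).

From the point at 99% of that stretch the energy has 12.8 kcal/mol yet to fall to the minimum at the product end of the path.

For the step as a whole, the calculation finds a reaction energy that comes to -62.7 kcal/mol in electronic energy between the minima at the two ends of the path at B3LYP-D3(BJ)/def2-SVP in the gas phase.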